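`C[C@:2]1(c2ccc(C#N)cc2)[CH:5]=[CH:8][O:6]1>>C/[C:2](c1ccc(C#N)cc1)=[CH:5]/[CH:8]=[O:6]`

`C[C@@:2]1(c2c(F)c(F)c(F)c(F)c2F)[CH:5]=[CH:8][O:6]1>>C/[C:2](c1c(F)c(F)c(F)c(F)c1F)=[CH:5]/[CH:8]=[O:6]`

The two reactions drawn here belong to one class: read from left to right, each is a four-electron ring opening of a 2H-oxete.

What stays the same in both reactions is the ring and the set of bonds that change in it. Each reactant is a four-membered ring of three carbons and one oxygen, holding one carbon-carbon double bond. Around the ring the atoms run C2, C5, C8, O6, and the O6-C2 bond closes the ring back to C2. C5 and C8 each carry one hydrogen and share the double bond C8-C5, while C2 is the saturated ring carbon, bonded to O6 and bearing a methyl group and an aryl group. In the 4-cyanophenyl member and the pentafluorophenyl member alike, O6-C2 breaks and no new bond forms between atoms that were apart. C8-O6 rises to a double bond, C5-C2 rises to a double bond, and C8-C5 drops to a single bond. Each product is an open-chain unsaturated aldehyde: C8 is the aldehyde carbon, O6 its oxygen, and C5-C2 the carbon-carbon double bond joined to it. The methyl group stays on C2 in both. The one group that is changed is the aryl group on C2. The 4-cyanophenyl member has a benzene ring with a cyano group opposite the point of attachment; in the pentafluorophenyl member, fluorine occupies all five remaining ring positions. This group stands directly on C2, one end of the bond that breaks.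

The numbers compared are electronic energies at B3LYP-D3(BJ)/def2-SVP; gaps of 1.0 kcal/mol or less are left uncalled; the geometries come from the gas phase for both media; both members' barriers are counted from the reactant at its lowest located minimum.

The 4-cyanophenyl member comes to a barrier of 22.2 kcal/mol in the gas phase, the pentafluorophenyl member to one of 23.9 kcal/mol: the two lie 1.7 kcal/mol apart, and the 4-cyanophenyl member has the lower barrier.

The barriers in a conductor-like polarizable continuum model of acetonitrile are 20.3 kcal/mol for the 4-cyanophenyl member and 22.3 kcal/mol for the pentafluorophenyl member: the two lie 2.0 kcal/mol apart, and the 4-cyanophenyl member has the lower barrier.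

Set against the gas phase, the conductor-like model of acetonitrile moves the 4-cyanophenyl member's barrier by -1.9 kcal/mol and the pentafluorophenyl member's by -1.6 kcal/mol; with its sign, as the pentafluorophenyl member's barrier less the 4-cyanophenyl member's, the gap reads +1.7 kcal/mol and then +2.0 kcal/mol: a move of 0.3 kcal/mol.

For the 368 pairs counted in this class, which 264 reactions make up, a gap moves by 0.4 kcal/mol in the median where a barrier moves by 1.8 kcal/mol (sizes alone), and by 0.9 kcal/mol or less in eight pairs of ten; counted over the 296 pairs whose gap is called in the gas phase: the same order in the conductor-like model of acetonitrile in 287, the other order in none, too close to call in 9; the count takes in this pair too.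

Where a further pair of the class comes in, the gap in the conductor-like model of acetonitrile is usually found within 0.9 kcal/mol of the gap in the gas phase; a barrier by itself moves by 1.8 kcal/mol in the median, at least twice as far as a gap (0.4 kcal/mol); how true the continuum model is lies outside these numbers.

Here the gap moves by 0.3 kcal/mol, which is within the allowance of 0.9 kcal/mol; the pair's order holds: the 4-cyanophenyl member has the lower barrier in the gas phase and in the conductor-like model of acetonitrile.

How often such an estimate holds was counted on some computed cases of the class; for further cases it may hold less often.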